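`Br[C:8]([CH:5]=[CH2:6])=[CH2:1].FC(F)(F)[CH:2]=[O:3]>>FC(F)(F)[C@@H:2]1[CH2:1][C:8](Br)=[CH:5][CH2:6][O:3]1`

`Br[C:8]([CH:5]=[CH2:6])=[CH2:1].C1CC1[CH:2]=[O:3]>>Br[C:8]1=[CH:5][CH2:6][O:3][C@@H:2](C2CC2)[CH2:1]1`

Taken from left to right as drawn, the one reaction is a hetero-Diels-Alder reaction of a diene with a heterodienophile and so is the other.

One thing separates the two drawings: the group on C2, a trifluoromethyl group in the trifluoromethyl member and a cyclopropyl group in the cyclopropyl member. On the left-hand side of each reaction stand two molecules: a diene with end carbons C1 and C6 and bromine on C8, and an aldehyde whose carbon C2 is double-bonded to O3. On the right-hand side of each stands one molecule, a six-membered ring running C1, C2, O3, C6, C5, C8. The right-hand side has two bonds that the left-hand side lacks: C1-C2 forms between one end of the diene and the aldehyde carbon, and C6-O3 forms between the other end and the aldehyde oxygen. No link between two atoms is gone, but C1-C8, C5-C6 and C2-O3 each drop to a single bond, and C8-C5 rises to a double bond. The changed group sits directly on C2, an atom whose bonds change: on the aldehyde carbon at the left, and on the ring carbon between O3 and C1 at the right. The trifluoromethyl group is attached through a carbon bearing three fluorines, the cyclopropyl group through one carbon of a three-membered ring.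

Two reaction energies within 1.0 kcal/mol of each other are too close to call; otherwise the more negative one is named as the lower; neither the level nor the medium changes: each number is a reaction energy at B3LYP-D3(BJ)/def2-SVP in the gas phase; either member's reaction energy is a difference between the separate, relaxed molecules of the two sides: right-hand side less left-hand side; the four numbers rest on the structures optimised at B3LYP-D3(BJ)/def2-SVP, on which the harmonic frequencies are computed at the same level; free energy is meant at 298.15 K, with each molecule as an ideal gas at 1 atm; a product that is one molecule has less free motion than the two reactants had, and only the free energy counts that loss of entropy.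

Taken in electronic energy, the reaction energy is -36.6 kcal/mol in the trifluoromethyl member's case and -25.5 kcal/mol in the cyclopropyl member's; the two differ by 11.1 kcal/mol, with the trifluoromethyl member the lower.

The trifluoromethyl member has a reaction energy of -17.3 kcal/mol in free energy, the cyclopropyl member one of -6.5 kcal/mol: a difference of 10.8 kcal/mol, and the trifluoromethyl member lies lower.

Subtracting the trifluoromethyl member's reaction energy from the cyclopropyl member's gives the energy of a formal exchange: the cyclopropyl member's reaction forwards, the trifluoromethyl member's backwards.

The trifluoromethyl member's reaction energy shifts by +19.3 kcal/mol between electronic energy and free energy; the cyclopropyl member's shifts by +19.0 kcal/mol: the difference goes from +11.1 kcal/mol to +10.8 kcal/mol, a change of 0.3 kcal/mol.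

The count for this class covers 479 pairs built from 470 reactions: the median shift of a reaction energy is 18.9 kcal/mol in size, the median change of a difference 0.3 kcal/mol; eight in ten differences change by 0.7 kcal/mol or less; a lower member is named in electronic energy in 337 pairs; in free energy that member stays lower in 317, gives way in none, and the call is too close in 20; that count includes this pair.

If a further pair from the class is to be judged, no correction is applied: the difference in electronic energy is taken over in free energy, and eight times out of ten that misses by 0.7 kcal/mol or less; of the 337 ranked pairs the ranking survives in 317; one reaction energy alone shifts by 18.9 kcal/mol in the median, at least double the 0.3 kcal/mol of a difference; whether the harmonic treatment is right in itself, these counts do not say.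

The rule, applied to this pair, misses by 0.3 kcal/mol, within the 0.7 kcal/mol allowed; and the trifluoromethyl member keeps the lower reaction energy from electronic energy to free energy.

How often such an estimate holds was counted on some computed cases of the class; for further cases it may hold less often.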